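`Cl[C:10]([CH:6]=[C:7]=[O:4])=[O:2].FC(F)(F)[C:3]#[CH:8]>>FC(F)(F)[c:3]1[o:2][c:10](Cl)[cH:6][c:7](=[O:4])[cH:8]1`

`Cl[C:10]([CH:6]=[C:7]=[O:4])=[O:2].C[Si](C)(C)[C:3]#[CH:8]>>C[Si](C)(C)[c:3]1[o:2][c:10](Cl)[cH:6][c:7](=[O:4])[cH:8]1`

Taken from left to right as drawn, the one reaction is a [4+2] cycloaddition of an alpha-oxoketene with an alkyne to a 4H-pyran-4-one and so is the other.

The single change between the two reactions: the trifluoromethyl member carries a trifluoromethyl group on the alkyne where the trimethylsilyl member carries a trimethylsilyl group. The left-hand side of each holds two molecules: the same alpha-oxoketene, with an acid chloride end joined through C6 to the ketene end, and a terminal alkyne, with C3 triple-bonded to C8 and a hydrogen on C8. The right-hand side of each holds one molecule, with a six-membered ring of five carbons and one oxygen. Two bonds are new on the right: O2-C3 and C7-C8. They close the ring, which runs O2, C3, C8, C7, C6, C10. No bond between labelled atoms is gone outright. O2-C10 drops to a single bond, so the carbonyl oxygen of the left-hand side is the ring oxygen of the right-hand side. C6-C7 drops to a single bond, and C10-C6 rises to a double bond. C3-C8 is triple on the left and double on the right. The changed group sits on C3 on both sides, directly on an atom whose bonds change: an alkyne end on the left, a ring atom bonded to O2 and C8 on the right.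

Reaction energies are ranked with their signs, the more negative being the lower, and not ranked at 1.0 kcal/mol or less apart; the four reaction energies are electronic energies, computed for the gas phase; at neither level is a structure relaxed again: reactants and products stand as optimised at B3LYP-D3(BJ)/def2-SVP; a reaction energy is, for both members, the difference between the separate, relaxed molecules of the two sides, left-hand side subtracted from right-hand side.

At B3LYP/def2-SVP the trifluoromethyl member shows a reaction energy of -47.2 kcal/mol, the trimethylsilyl member one of -37.8 kcal/mol; the two differ by 9.4 kcal/mol, with the trifluoromethyl member the lower.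

At B3LYP-D3(BJ)/def2-SVP, -52.6 kcal/mol is computed as the reaction energy of the trifluoromethyl member, -44.6 kcal/mol as that of the trimethylsilyl member: a difference of 8.0 kcal/mol, and the trifluoromethyl member lies lower.

The trimethylsilyl member's reaction energy less the trifluoromethyl member's equals the energy of an exchange on paper, in which the trimethylsilyl member's reaction runs forwards and the trifluoromethyl member's backwards.

The step from B3LYP/def2-SVP to B3LYP-D3(BJ)/def2-SVP changes the reaction energy of the trifluoromethyl member by -5.4 kcal/mol and that of the trimethylsilyl member by -6.8 kcal/mol: the difference goes from +9.4 kcal/mol to +8.0 kcal/mol, a change of 1.4 kcal/mol.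

Within the class (333 counted pairs from 229 reactions), by size, reaction energies shift by 6.0 kcal/mol in the median and differences change by 0.3 kcal/mol; eight in ten differences change by no more than 0.9 kcal/mol; for the 228 pairs that can be ranked at B3LYP/def2-SVP, the ranking at B3LYP-D3(BJ)/def2-SVP is the same in 212, reversed in none and too close to call in 16; that count includes this pair.

Looking ahead to the next pair of this class, the difference at B3LYP/def2-SVP serves as the estimate at B3LYP-D3(BJ)/def2-SVP, to within 0.9 kcal/mol eight times out of ten; the lower member stays the lower in 212 of 228 pairs that can be ranked; single reaction energies are shifted at least twice as much, 6.0 kcal/mol against 0.3 kcal/mol in the median; whether either level is right in itself, these counts do not say.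

In this pair the difference changes by 1.4 kcal/mol, outside the rule's 0.9 kcal/mol; and the trifluoromethyl member keeps the lower reaction energy from B3LYP/def2-SVP to B3LYP-D3(BJ)/def2-SVP.

How often such an estimate holds was counted on some computed cases of the class; for further cases it may hold less often.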